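The reaction `N[C:3](C(=O)O)([C-:8]=[NH2+:2])[CH3:4]>>N/[C:3](C(=O)O)=[C:8](\[NH2:2])[CH3:4]` has to make C4-C8 and break C4-C3. What changes in this step is this: a carbon-carbon bond forms, a carbon-carbon bond breaks, a carbon-carbon single bond becomes a double bond and a carbon-nitrogen double bond becomes a single bond; the class of this step holds steps that start from one molecule, taken from a public data set and computed anew, that share one pattern of such changes with it. The sorting looks at the changing bonds and at which of them share an atom, at nothing beyond in the molecule; the members hold up to 9 non-hydrogen atoms.

What is the starting molecule? It is a single molecule, neutral overall, with a formal negative and a formal positive charge on two neighbouring atoms. C8 bears the negative charge and no hydrogen. It is joined to C3 by a single bond and to N2 by a double bond. N2 bears the positive charge and two hydrogens. C3 bears no hydrogen and has four neighbours: C8, the methyl carbon C4, an amino group and a carboxylic acid group.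

Which atom changes its neighbour? It is C4: in the reactant it is bonded to C3, and in the product to C8. At the saddle point, three of the four labelled atoms form a ring, and the fourth lies outside it.

What happens to the bonds among C3, C8 and N2? C8-N2 drops to a single bond, and C8-C3 rises to a double bond.

What is new in the product? It has a carbon-carbon double bond and no formal charges. C3 now bears the amino group and the carboxylic acid group, and C8 bears the methyl group and N2 as a second amino group. The two amino groups are drawn cis across the new double bond.

One level throughout, B3LYP-D3(BJ)/def2-SVP, gas phase, geometries and harmonic frequencies included; in this class one molecule passes through the saddle point; each barrier is taken from the minimum at the reactant end of the path. To the electronic barrier is added the change in zero-point energy, the energy that a molecule's vibrations keep even at absolute zero. A correction of -2.5 kcal/mol leads from this step's barrier of 36.8 kcal/mol in electronic energy to 34.3 kcal/mol with zero-point energy. Counted over 114 of the class's steps, the correction has a median of -1.7 kcal/mol; the middle four fifths reach from -2.2 kcal/mol to -1.3 kcal/mol; the step told here lies under that range. Taking 1.7 kcal/mol off the electronic barrier of each of these steps gave the one with zero-point energy to within 0.5 kcal/mol in at least four cases in five: the margin to keep. Here: 35.1 kcal/mol with the median correction, 34.3 kcal/mol by the calculation: 0.8 kcal/mol apart, outside the margin.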